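In `C=[CH:9][CH:3]=O.C/[CH:1]=[CH:4]\N>>C=[CH:9][C@H:1](C)[C@H:4](N)[CH:3]=O` the bonds to be made are C4-C3 and C1-C9, and the bond to be broken is C3-C9. Its class: steps of two public data sets, computed anew, in which bonds between the same elements form, break and change their order in the same pattern. One reactant, `C=[CH:9][CH:3]=O`, is propenal, an unbranched chain of three carbons. Its terminal methylene carbon is doubly bonded to C9, and C9 carries one hydrogen and a single bond to C3, the carbon of the aldehyde group. C3 bears one hydrogen and the doubly bonded oxygen. C3-C9 is the single bond that joins the vinyl group to the formyl group. The other reactant, `C/[CH:1]=[CH:4]\N`, is an enamine with a carbon-carbon double bond between C1 and C4. C1 bears a methyl group and one hydrogen; C4 bears an amino group and one hydrogen. As drawn, the methyl and amino groups stand cis across that double bond. Neither molecule contains a ring, and neither carries a charge. Each of the atoms C1, C4, C3 and C9 keeps its one hydrogen on both sides of the arrow. C4-C1 drops to a single bond in the same step. At the saddle point these reacting atoms form a ring of four atoms, in the sequence C1, C4, C3, C9. The carbon-oxygen double bond of the aldehyde group and the carbon-carbon double bond of the vinyl group are drawn on both sides of the arrow. In the product, an open chain, C1 and C4 stand between the vinyl group and the formyl group. C1 now bears the methyl group, one hydrogen and the vinyl group through the new C1-C9 bond, and C4 bears the amino group, one hydrogen and the formyl group through the new C4-C3 bond. Both atoms are stereocentres, drawn with a defined configuration. Electronic energies in the gas phase, barriers from the separated molecules; both levels on geometries from B3LYP-D3(BJ)/def2-SVP. The barrier of this step: 62.3 kcal/mol at B3LYP/def2-SVP; 55.3 kcal/mol at B3LYP-D3(BJ)/def2-SVP; the move, -7.0 kcal/mol. Among the 189 steps of its class computed alike the median move is -7.1 kcal/mol; between -8.6 kcal/mol and -5.6 kcal/mol lie eight of ten: this step lies inside that span. What to allow for on a next step of this class computed alike: 1.5 kcal/mol around the barrier at B3LYP/def2-SVP with the class's median added, as in eight of ten or more of these steps. For this step the sum is 55.2 kcal/mol and the barrier at B3LYP-D3(BJ)/def2-SVP 55.3 kcal/mol: 0.1 kcal/mol apart, within the allowance; with nothing added the two barriers lie 7.0 kcal/mol apart; this step is one of the 189 steps counted.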